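Before any calculation, the forecaster saw the drawn structures, the bonds that change, the level, the medium and what was asked. It saw no number of the calculation: no energy, no length, no bond order. The reaction as drawn is `CC(C)/[CH:8]=[S+:1]/[O-:4].C[C:9](C(F)F)=[CH2:7]>>CC(C)[C@@H:8]1[S:1][O:4][C@@:9](C)(C(F)F)[CH2:7]1`. As drawn, from left to right, this step is a 1,3-dipolar cycloaddition of a sulfine (a thiocarbonyl oxide) to an alkene. Partner A is `CC(C)/[CH:8]=[S+:1]/[O-:4]`, which bears S1, O4 and C8, and partner B is `[CH2:7]=[C:9](C)C(F)F`, which bears C7 and C9.

What do the structures themselves say? C8 bears an isopropyl group and a hydrogen, and it is joined to S1, which is joined to O4. C7 is the terminal methylene end of the alkene, and C9 carries a methyl group and a difluoromethyl group. C8-C7 and O4-C9 form in this step, while C8-S1 and C7-C9 each drop to a single bond. The product holds a ring of five atoms: C8, S1, O4, C9 and C7. C9 becomes a quaternary centre.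

How high should the climb be from the complex of the two partners? The forecaster reasoned that sulfines are sluggish dipoles. It judged the alkene unactivated apart from the difluoromethyl group. It expected that mildly withdrawing group to lower the electron density of the alkene and to slow attack by the sulfine carbon. A quaternary centre at C9 should add further to the cost. The forecaster concluded that these costs would add up in the barrier.

What should the two forming bonds look like at the transition state? The forecaster expected C8-C7 to lead since C7 is the terminal methylene end. It expected O4-C9 to stay behind since C9 carries both substituents.

And where should the transition state sit along the path? The forecaster judged the net extent of bond formation to be intermediate. It expected a central transition state, roughly midway between the two ends.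

Now the calculation, beginning with the shape of the path. The path has a single stage. At the transition state the reacting atoms form a ring of five atoms, and the arrangement is endo. Endo and exo go by the alkene's methyl group here, and not by its difluoromethyl group.

How long are the two new bonds? The product ring has C8-C7 measuring 1.53 Å at the product end of the path and O4-C9 measuring 1.44 Å. Those two lengths are the yardstick for the saddle point. The optimised saddle point has C8-C7 measuring 2.17 Å at the transition state. The forecast of 2.22 Å for C8-C7 was 0.05 Å too long, which counts as a hit. Across the other forming contact, the structure shows O4-C9 measuring 2.28 Å. The forecast of 2.48 Å for O4-C9 was 0.20 Å too long.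

How far have the bonds come at that point? Bond orders put a figure on that question, and the charges are IAO charges and the bond orders are of Wiberg's kind, in the IAO basis, at B3LYP-D3(BJ)/def2-SVP. The new contacts show C8-C7 with a bond order of 0.40 at the transition state and O4-C9 with a bond order of 0.25. The bonds already present in the partners show C8-S1 with a bond order of 1.31, C7-C9 with a bond order of 1.51 and S1-O4 with a bond order of 1.14. In terms of progress, C8-C7 stands at 40% of its change in bond order, and O4-C9 stands at 26% of its change in bond order. The two forming bonds have made 33% of their change in bond order on average, and the structure has a synchronicity of 0.80 at the transition state. The blind forecast that the transition state would be central does not hold: this is an early transition state.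

How much charge has moved between the partners by then? Partner A has taken up 0.07 e of charge at the transition state, and partner B has given up 0.07 e of charge at the transition state. At the sulfine carbon the path runs from -0.36 e on C8 at the reactant end of the path to -0.25 e on C8 at the transition state. The oxygen terminus runs from -0.81 e on O4 at the reactant end of the path to -0.75 e on O4 at the transition state.

What do the energies say? Unless something else is named, an energy here is an electronic energy with zero-point energy at ωB97M-V/def2-TZVP on geometries from B3LYP-D3(BJ)/def2-SVP in the gas phase, and a barrier is counted from the complex of the two partners. Overall the step has a reaction energy of -28.5 kcal/mol in electronic energy with zero-point energy between the minima at the two ends of the path at ωB97M-V/def2-TZVP//B3LYP-D3(BJ)/def2-SVP in the gas phase.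

And how high is the barrier on the way? On the geometries optimised at B3LYP-D3(BJ)/def2-SVP, the saddle point's and those of the minima on both sides, the barrier in electronic energy with zero-point energy above the complex of the two partners in the gas phase comes to 14.7 kcal/mol at B3LYP-D3(BJ)/def2-SVP, 19.6 kcal/mol at B3LYP-D3(BJ)/def2-TZVP, 16.8 kcal/mol at M06-2X/6-311+G(d,p), 13.5 kcal/mol at PBE0-D3(BJ)/def2-SVP and 21.6 kcal/mol at ωB97M-V/def2-TZVP. The blind forecast of 25.0 kcal/mol for the barrier in electronic energy with zero-point energy above the complex of the two partners at ωB97M-V/def2-TZVP//B3LYP-D3(BJ)/def2-SVP in the gas phase was 3.4 kcal/mol too high.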